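Let us start with what is on the board. Here is the ring, `C[c:7]1[n:6][n:8][cH:1][n:5][n:11]1`. It has six members, four of them nitrogen. One of its carbons, C7, carries a methyl group, and the other, C1, carries a hydrogen. Facing it we draw `C[CH:4]=[CH2:3]`, where C4 carries a methyl group and C3 is a plain methylene end. The second alkene is `CS[CH:4]=[CH2:3]`, with a methylthio group in that place on C4. We write the methyl member out in full: `C[c:7]1[n:6][n:8][cH:1][n:5][n:11]1.C[CH:4]=[CH2:3]>>C[C@:7]12[N:6]=[N:8][C@H:1]([N:5]=[N:11]1)[CH2:3][C@@H:4]2C`. The methylthio member goes the same way: `C[c:7]1[n:6][n:8][cH:1][n:5][n:11]1.CS[CH:4]=[CH2:3]>>CS[C@H:4]1[C@:7]2(C)[N:6]=[N:8][C@@H:1]([N:5]=[N:11]2)[CH2:3]1`. C7-C4 forms, C1-C3 forms, C4-C3 drops to a single bond, and N11-N5 and N6-N8 each rise to a double bond. The group we change stands on C4, an atom that gains a new bond, and its new partner C7 carries a methyl group in both members.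

What should that change do? The forecaster pictured the ring as the electron-poor partner and the alkene as the electron-rich one. It reasoned that the filled orbital of the alkene should meet the empty orbital of the ring. It reasoned that the barrier should fall as that filled orbital rose. The forecaster expected a methylthio group to raise that orbital much further than a methyl group, through the lone pair on sulfur. The forecaster concluded that the methylthio member should have the clearly lower barrier, by a definite gap.

For the energies, the level is ωB97M-V/def2-TZVP//B3LYP-D3(BJ)/def2-SVP in the gas phase and the energies are given in electronic energy, unless something else is named; a barrier is counted from the separated molecules. The blind forecast that the methylthio member would have the lower barrier does not hold: the barrier in electronic energy above the separated molecules at ωB97M-V/def2-TZVP//B3LYP-D3(BJ)/def2-SVP in the gas phase for the methyl member, 13.7 kcal/mol, is lower than that for the methylthio member, 15.1 kcal/mol. On the size of the gap, the blind forecast of 3.0 kcal/mol for the gap by which the methylthio member would lie below the other, both barriers taken in electronic energy above the separated molecules at ωB97M-V/def2-TZVP//B3LYP-D3(BJ)/def2-SVP in the gas phase, came out 4.4 kcal/mol too large. The barrier in electronic energy above the separated molecules at ωB97M-V/def2-TZVP//B3LYP-D3(BJ)/def2-SVP in the gas phase of the methylthio member lies 1.4 kcal/mol above that of the methyl member.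

We turn now to the two transition states and take them side by side. By bond order is meant the Wiberg bond order in the IAO basis, by charge the IAO charge, at B3LYP-D3(BJ)/def2-SVP. The transition state is early in both members. The group stands on C4, and the pair of forming bonds is what we ask about next. C1-C3 is further along than C7-C4 at the transition state of the methylthio member. As for how evenly the two bonds change, the synchronicity at the transition state of the methyl member, 0.89, is larger than that at the transition state of the methylthio member, 0.68.

Now we look at the alkene carbons, starting with the one that carries the group. Here the charge on C4 at the transition state of the methylthio member, -0.23 e, is more negative than that at the transition state of the methyl member, -0.09 e. At the methylene end, the charge on C3 at the transition state of the methylthio member, -0.29 e, is more negative than that at the transition state of the methyl member, -0.26 e. Then we look at the forming bonds as a pair and at the ring carbons. The two members are about the same in the mean share of their change in bond order that the two forming bonds have made, the charge on C7 and the charge on C1, all at the transition state.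

Where does each step end? The reaction energy in electronic energy between the separate, relaxed molecules of the two sides at ωB97M-V/def2-TZVP//B3LYP-D3(BJ)/def2-SVP in the gas phase for the methyl member, -25.9 kcal/mol, is lower than that for the methylthio member, -23.1 kcal/mol.

Last we look at the barriers at the level the geometries come from. The barrier in electronic energy above the separated molecules at B3LYP-D3(BJ)/def2-SVP in the gas phase for the methyl member, 9.7 kcal/mol, and that for the methylthio member, 8.7 kcal/mol, are about the same.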